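The path starts at its reactant end, where every bond still stands as drawn on the left of this reaction: `c1cc([C:1]2=[CH:8][CH2:6][CH2:9]2)ccn1>>c1cc([C:1]([CH:8]=[CH2:6])=[CH2:9])ccn1`. The step drawn here, read from left to right, is an electrocyclic ring opening of a cyclobutene.

What is the molecule at this end? It is `[CH:8]1=[C:1](c2ccncc2)[CH2:9][CH2:6]1`, a cyclobutene with a pyridine ring attached. The four-membered carbocycle holds one double bond. Going round it by the labels, C1 is double-bonded to C8, C8 is singly bonded to C6, C6 is singly bonded to C9, and C9 is singly bonded to C1.

What does each of these carbons bear? C1 bears the pyridine ring, joined through the ring carbon opposite the nitrogen, and it has no hydrogen. C8 bears one hydrogen. C6 and C9 are methylene carbons with two hydrogens each, and neither carries a substituent. The pyridine ring is the one substituent in the molecule. C1 is bonded to both C8 and C9, so the ring stands next to both of these atoms. C6 is bonded to C8 and C9 alone.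

What stands at the other end? The right side is `[CH2:6]=[CH:8][C:1](=[CH2:9])c1ccncc1`, an open chain of the same four carbon atoms, in the order C9, C1, C8, C6, with two double bonds. C9 and C6 are now the terminal methylene groups of that chain. The pyridine ring stays on C1, an inner carbon of the chain, and C8 is the other inner carbon, with its one hydrogen. Reactant and product have the same atoms, so the step is an isomerisation of one molecule.

Which bonds change? One bond breaks: C9-C6 breaks, and this opens the four-membered ring. No new bond forms between atoms that were apart. The other three changes are changes of order. C9-C1 rises to a double bond. C8-C6 rises to a double bond. C1-C8 drops to a single bond.

What stays as it was? Every hydrogen remains on its carbon, and the pyridine ring keeps its atoms and stays attached to C1 by the same single bond.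

How high is the saddle point between these two ends, and how far has C9-C6 come there?

At B3LYP-D3(BJ)/def2-SVP in the gas phase: electronic energies, counted from the minimum at the reactant end of the path; a bond's progress is the share made of its change in Wiberg bond order between the path's two ends. 35.5 kcal/mol is the barrier, -4.4 kcal/mol the reaction energy. At the saddle point C9-C6 measures 2.15 Å (bond order 0.61). The 210 steps of its class, computed alike, have a median of 45% for how far the breaking bond has come at the saddle point, and eight of ten lie between 41% and 49%; here it is 42%: this step lies at the lower edge of that span, within a point of its end. Up to a reaction energy of -9.5 kcal/mol, their median, these steps make up the more downhill half, with saddle points at a median of 46%; the other half at 43%: 3 points apart, the more downhill half the further along, but step by step no tie bears it out (a correlation of +0.08 between reaction energy and progress): in this class the two halves do not part clearly; this step is of the less downhill half. Three classes computed alike, in the order of their median reaction energies, each with that median and with the median of how far the bonds have come at its saddle points: 410 steps of the kind a 1,3-dipolar cycloaddition of a nitrile sulfide to an alkene: -33.6 kcal/mol, 27%; 251 steps of the kind a [2+2] cycloaddition of two ketenes to a 4-alkylidene beta-lactone (the diketene type): -30.8 kcal/mol, 33%; this step's own class, 210 steps: -9.5 kcal/mol, 45%. In this step's class the bonds have come within 4 points of the class's median in eight of ten or more of the steps: so much to allow for on a next step of the class. At the more reliable ωB97M-V/def2-TZVP the median reaction energy for the 1,3-dipolar cycloaddition of a nitrile sulfide to an alkene would be about -44 kcal/mol in place of -33.6 kcal/mol.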